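Frontier orbitals are where I start with the two molecules in `Fc1c(F)c(F)c([N:5]=[N+:1]=[N-:2])c(F)c1F.FC[C:9]#[CH:3]>>FC[c:9]1[n:5](-c2c(F)c(F)c(F)c(F)c2F)[n:1][n:2][cH:3]1`: partner A is `[N-:2]=[N+:1]=[N:5]c1c(F)c(F)c(F)c(F)c1F`, which bears N1, N2 and N5, and partner B is `[CH:3]#[C:9]CF`, which bears C3 and C9. As drawn, from left to right, this step is a 1,3-dipolar cycloaddition of an azide to an alkyne. Unless the sentence names something else, read every energy as electronic energy at PBE0-D3(BJ)/def2-SVP on geometries from B3LYP-D3(BJ)/def2-SVP in the gas phase and every barrier as measured from the separated molecules. Partner A comes up in the calculation with the HOMO of partner A at -7.0 eV at B3LYP-D3(BJ)/def2-SVP and the LUMO of partner A at -1.8 eV at B3LYP-D3(BJ)/def2-SVP. Partner B has the HOMO of partner B at -7.8 eV at B3LYP-D3(BJ)/def2-SVP and the LUMO of partner B at 0.1 eV at B3LYP-D3(BJ)/def2-SVP. Which filled orbital lies closer to which empty one? The gap from the HOMO of partner B to the LUMO of partner A at B3LYP-D3(BJ)/def2-SVP, 6.0 eV, is smaller than the gap from the HOMO of partner A to the LUMO of partner B at B3LYP-D3(BJ)/def2-SVP, 7.1 eV.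

Now the drawing itself. The chain of three nitrogens runs N5, N1, N2, and N5 carries the ring with five fluorines. On the other molecule, C9 carries the fluoromethyl group and C3 carries a hydrogen. Two new bonds have to form, N5-C9 and N2-C3, and no bond is drawn as breaking. The product is a ring of five atoms. That leaves several open questions for a practical reader. Is there a stopping point on the way? How far apart are the reacting atoms at the top? Which partner hands over electrons, and what does it cost to bend each one?

The path has a single stage. The saddle point, with a single imaginary frequency of 409i cm-1, has N5-C9 at 2.24 Å and N2-C3 at 2.09 Å at the transition state. For comparison, the product has N5-C9 at 1.37 Å at the product end of the path and N2-C3 at 1.36 Å. How far have the bonds come in electronic terms? By bond order is meant the Wiberg bond order in the IAO basis, by charge the IAO charge, at B3LYP-D3(BJ)/def2-SVP. The saddle point has an N5-C9 bond order of 0.24 at the transition state and an N2-C3 bond order of 0.34. The two bonds of the old chain and alkyne stand at an N1-N2 bond order of 2.12 and a C9-C3 bond order of 2.52. On average the two forming bonds stand at 23% of their change in bond order, and this is an early transition state.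

Which way does electron density move on the way up? Partner B has given up 0.04 e of charge at the transition state, and partner A has taken up 0.04 e of charge at the transition state.

How high is the climb? The calculation comes to an 8.8 kcal/mol barrier at PBE0-D3(BJ)/def2-SVP//B3LYP-D3(BJ)/def2-SVP in the gas phase, in electronic energy, above the separated molecules. What is paid for bending the partners, and what comes back once they interact? The 18.4 kcal/mol of electronic energy to distort partner A, the 7.8 kcal/mol of electronic energy to distort partner B and the electronic interaction energy of -17.8 kcal/mol between them add up to the barrier of 8.4 kcal/mol in electronic energy above the separated molecules at B3LYP-D3(BJ)/def2-SVP in the gas phase.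

And where does the step end? Its end point is a reaction energy of -80.9 kcal/mol at PBE0-D3(BJ)/def2-SVP//B3LYP-D3(BJ)/def2-SVP in the gas phase, in electronic energy, between the separate, relaxed molecules of the two sides. On the same geometries the more reliable ωB97M-V/def2-TZVP gives this step a barrier of 15.2 kcal/mol and a reaction energy of -72.3 kcal/mol.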